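How high is the barrier when the two rings of this molecule turn past each other? Begin with the drawing: `[c:9]1(c(Cl)nc([n:5][c:8]1-[c:7]1[c:3](cc(c[cH:6]1)F)[F:2])SCC)[C:1]#N`. A six-membered pyrimidine ring carries a chlorine, a cyano group and an ethylsulfanyl group, and a phenyl ring with two fluorines hangs from it. The moving part is C8-C7, the single bond between a pyrimidine carbon and a phenyl carbon. The motion is a biaryl-type turn through the plane. Now read the ring atoms on each side. Around C8-C7, N5 is bare, C9 bears a cyano group, C6 bears a hydrogen and C3 bears a fluorine. Behind structures and energies stands a neural network potential, OrbMol v2.

A forecaster looked at the drawing and pictured the rings lying in one plane. In that form H6 pressed against the cyano carbon C1, which the forecaster judged a moderate clash, as the cyano group is narrow at its root. On the other edge F2 lay against the lone pair of N5, a mild contact in steric terms but a repulsive one, as two electron-rich centres faced each other. Neither contact offered the attraction that a hydrogen facing nitrogen would have given. Conjugation between the rings, helped by the electron-poor pyrimidine, was taken to offset part of the penalty, and in-plane splaying of the angles at C8 and C7 was allowed to ease the contacts. The forecaster then added the two costs, counting the cyano contact as the dearer one. For the resting form the forecaster chose a moderate twist, a little beyond that of plain biphenyl on account of the cyano group, held back by conjugation and the open nitrogen side.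

Now turn to the calculation. The potential imitates ωB97M-V/def2-TZVPD. Take the geometry first. At the start the angle between the two ring planes is about 50°, at the saddle point 0°, at the end about 50°. At the transition state C9 faces C6 and N5 faces C3. The torsion angle C9-C8-C7-C3 measures 180° at the saddle point. Where C9 passes C6, C1···H6 closes to 2.17 Å in the transition state. On the edge where N5 faces C3, the closest contact at the saddle point is N5···F2 at 2.56 Å. C8-C7 runs from 1.48 Å at the start to 1.49 Å in the transition structure and to 1.48 Å at the end. At the start the angle C8-C7-C6 is 121°, at the saddle point 123°, at the end 121°. Then come the energies. Energies are gas-phase electronic energy, measured from the starting form. Back to your question: the turn takes a climb of 5.2 kcal/mol to the saddle point. The path was traced from a single initial conformer. Set the forecast beside the result. The guess for the barrier, 5.5 kcal/mol, came out 0.3 kcal/mol too high. The guess for the twist at the start, 46°, lay about 4° too narrow. The end lies at 0.2 kcal/mol against the start, which counts as level. Only this passage was computed, not the one that brings C9 past C3.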